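Bonds to make, in `CC(=O)[C:1]#[N+:7][S-:6].CS[CH:2]=[CH2:5]>>CS[C@@H:2]1[S:6][N:7]=[C:1](C(C)=O)[CH2:5]1`: C1-C5 and S6-C2, with none to break outright. As drawn, from left to right, this step is a 1,3-dipolar cycloaddition of a nitrile sulfide to an alkene.

The left side has two molecules. The first, `CC(=O)[C:1]#[N+:7][S-:6]`, is the nitrile sulfide: C1 carries an acetyl group and has a triple bond to N7, N7 has the formal positive charge, and the terminal S6 has the formal negative charge. The second, `[CH2:5]=[CH:2]SC`, is methyl vinyl sulfide, an alkene whose C2 carries the methylthio group and whose C5 is a methylene end. The right side is one molecule, `CS[C@H:2]1[CH2:5][C:1](C(C)=O)=[N:7][S:6]1`, with a five-membered ring holding one sulfur and one nitrogen. C1-C5 forms between the acetyl-bearing carbon and the methylene end. S6-C2 forms between the terminal sulfur and the carbon with the methylthio group. C1-N7 drops to a double bond, and C5-C2 drops to a single bond. The formal charges on N7 and S6 are gone on the product side. The product holds two sulfur atoms: S6 in the ring and the methylthio sulfur outside it, on C2. That carbon is a stereocentre in the product, drawn as one configuration.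

Both reaction energies are differences between the separate, relaxed molecules of the two sides, product side less reactant side; throughout this class two molecules become one; everything here is at B3LYP-D3(BJ)/def2-SVP in the gas phase, the geometries and harmonic frequencies too; each species counts as an ideal gas at 1 atm, 298.15 K. This step's reaction energy: -52.2 kcal/mol in electronic energy, -33.6 kcal/mol in free energy; the correction is +18.6 kcal/mol. Two molecules end as one, so free motion has turned into vibration: the entropy term alone comes to +15.9 kcal/mol; beside the entropy term stands +2.7 kcal/mol of zero-point energy and thermal enthalpy. Leaving the class aside and counting all 22,021 computed steps in which two molecules become one, none larger than 28 non-hydrogen atoms, around a median of +18.1 kcal/mol, four in five of the corrections lie from +16.1 kcal/mol to +19.7 kcal/mol; for a similar step of a class not counted here: add 18.1 kcal/mol to its electronic reaction energy; margin 2.0 kcal/mol. The margin is too narrow for some kinds of joining, though, whose correction is only about 15 kcal/mol. Within the class, over 792 counted steps, the correction has its median at +17.5 kcal/mol; +16.2 kcal/mol to +18.8 kcal/mol holds four of five; this step's own correction lies inside that range. On a further step of the class the estimate of the reaction energy in free energy is its electronic reaction energy plus 17.5 kcal/mol, give or take 1.3 kcal/mol, that range's farthest reach from its median; it is the correction's spread that the margin measures: how accurate the reaction energy is at this level is another matter. On this step the coarser rule gives -34.1 kcal/mol against -33.6 kcal/mol computed: 0.5 kcal/mol apart, inside the coarser rule's margin of 2.0 kcal/mol. By the class's rule the estimate is -52.2 kcal/mol plus 17.5 kcal/mol, or -34.7 kcal/mol: a gap of 1.1 kcal/mol to the computed -33.6 kcal/mol, inside that rule's margin of 1.3 kcal/mol; on this step the rule by the count of molecules is the closer of the two. For steps of this kind the more reliable ωB97M-V/def2-TZVP puts the electronic reaction energy about 8 kcal/mol lower than B3LYP-D3(BJ)/def2-SVP does, which would make it about -60 kcal/mol for this step.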